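Bonds to keep straight for `N[C:4](O)([CH3:6])[CH2:2]N[CH:1]=[CH2:9]`: C9-H6 forms, C2-C1 forms, C6-H6 breaks, C4-C2 breaks. That is two bonds made and two bonds broken in the same step. Alongside, C4-C6 rises to a double bond and C1-C9 drops to a single bond.

Reading the drawing. C4 carries an amino group, a hydroxyl group, the methyl carbon C6 and the methylene C2. C2 is joined through nitrogen to the vinyl carbon C1, whose partner is the terminal carbon C9. H6 starts on C6 and ends on C9. Once C2 is bonded to C1, the nitrogen, C1 and C2 make a three-membered ring, and C9 with H6 becomes the methyl group on it: that is `[CH3:9][CH:1]1[CH2:2]N1`. The other fragment keeps C4 with its two heteroatom groups and the new double bond to C6: `[CH2:6]=[C:4](N)O`. At the saddle point the reacting atoms form a ring of six atoms: C4, C6, H6, C9, C1, C2.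

Bookkeeping on how the energies were obtained: the saddle point and the minima on both sides were optimised once, and every other level is a single point on those structures. Convention for these notes: the level is B3LYP-D3(BJ)/def2-SVP in the gas phase and the energies are given in electronic energy, unless something else is named; a barrier is counted from the minimum at the reactant end of the path.

Questions for myself. How high is the barrier for this fragmentation? By how much does the number differ when the level is changed?

Shifts come before the absolute values, taken level by level. Dispersion term left out, same basis set: going from B3LYP-D3(BJ)/def2-SVP to B3LYP/def2-SVP//B3LYP-D3(BJ)/def2-SVP, in electronic energy in the gas phase, moves the barrier, counted from the minimum at the reactant end of the path, by 0.5 kcal/mol, which counts as about the same. Next level: going from B3LYP-D3(BJ)/def2-SVP to M06-2X/def2-TZVP//B3LYP-D3(BJ)/def2-SVP, in electronic energy in the gas phase, raises the barrier, counted from the minimum at the reactant end of the path, by 5.4 kcal/mol. Remaining level: going from B3LYP-D3(BJ)/def2-SVP to ωB97M-V/def2-TZVP//B3LYP-D3(BJ)/def2-SVP, in electronic energy in the gas phase, raises the barrier, counted from the minimum at the reactant end of the path, by 7.4 kcal/mol.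

Now the barriers themselves, in the same sequence of levels: keeping the structures of the saddle point and of the minima on both sides as B3LYP-D3(BJ)/def2-SVP gave them, the barrier in electronic energy above the minimum at the reactant end of the path in the gas phase is 88.0 kcal/mol at B3LYP-D3(BJ)/def2-SVP, 88.4 kcal/mol at B3LYP/def2-SVP, 93.3 kcal/mol at M06-2X/def2-TZVP and 95.3 kcal/mol at ωB97M-V/def2-TZVP.

Reaction energies get their own paragraph. The geometry's own level gives a 24.8 kcal/mol reaction energy in electronic energy between the minima at the two ends of the path at B3LYP-D3(BJ)/def2-SVP in the gas phase. With the dispersion term left out the result is a 22.1 kcal/mol reaction energy in electronic energy between the minima at the two ends of the path at B3LYP/def2-SVP//B3LYP-D3(BJ)/def2-SVP in the gas phase. The third level in the sequence yields a 22.7 kcal/mol reaction energy in electronic energy between the minima at the two ends of the path at M06-2X/def2-TZVP//B3LYP-D3(BJ)/def2-SVP in the gas phase. For the fourth I have a 23.6 kcal/mol reaction energy in electronic energy between the minima at the two ends of the path at ωB97M-V/def2-TZVP//B3LYP-D3(BJ)/def2-SVP in the gas phase.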